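In `FC(F)(F)[C:4]#[N+:5][S-:3].CC(=O)[C:6]#[CH:1]>>CC(=O)[c:6]1[s:3][n:5][c:4](C(F)(F)F)[cH:1]1` we have two bonds to make, C4-C1 and S3-C6, and none to break outright. Let us read the ends of those new bonds on the board. C4 bears the trifluoromethyl group and is joined to N5, and N5 is joined to S3. In the other molecule, C6 bears the acetyl group and C1 bears a hydrogen. The C4-N5 and C1-C6 triple bonds on the left become bonds of the five-membered ring on the right, where C6, S3, N5, C4 and C1 close up. As drawn, from left to right, this step is a 1,3-dipolar cycloaddition of a nitrile sulfide to an alkyne.

We work with one set of structures: the saddle point and the minima on both sides were optimised at B3LYP-D3(BJ)/def2-SVP, and every other level is a single point on those geometries. How high is the saddle point at the level of the geometry itself? How much depends on where we begin counting? And what do the other levels give for the same structures?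

Barriers are counted from the separated molecules; unless something else is named they are given in electronic energy, in the gas phase, at B3LYP-D3(BJ)/def2-SVP. For the saddle point of this step, the calculation finds a barrier in electronic energy above the separated molecules at B3LYP-D3(BJ)/def2-SVP in the gas phase that comes to 0.4 kcal/mol. Now let us begin the count at the pair in contact, which gives a barrier in electronic energy above the complex of the two partners at B3LYP-D3(BJ)/def2-SVP in the gas phase that comes to 7.8 kcal/mol. Counted from the complex of the two partners the barrier in electronic energy at B3LYP-D3(BJ)/def2-SVP in the gas phase is 7.4 kcal/mol higher than counted from the separated molecules. The depth of the complex is no sharp number here: in a double-zeta basis close partners borrow each other's basis functions, and that lowers both the complex and the transition state by a few kcal/mol against the separated molecules. At the other end of the path stands the ring, with a reaction energy in electronic energy between the separate, relaxed molecules of the two sides at B3LYP-D3(BJ)/def2-SVP in the gas phase that comes to -95.1 kcal/mol.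

Now we leave every structure where it is. The single point on the same saddle point brings us to a barrier in electronic energy above the separated molecules at B3LYP-D3(BJ)/6-31G(d)//B3LYP-D3(BJ)/def2-SVP in the gas phase that comes to 0.7 kcal/mol. We also write beside it a barrier in electronic energy above the complex of the two partners at B3LYP-D3(BJ)/6-31G(d)//B3LYP-D3(BJ)/def2-SVP in the gas phase that comes to 8.0 kcal/mol. For the whole step, the board now carries a reaction energy in electronic energy between the separate, relaxed molecules of the two sides at B3LYP-D3(BJ)/6-31G(d)//B3LYP-D3(BJ)/def2-SVP in the gas phase that comes to -96.2 kcal/mol. Going from B3LYP-D3(BJ)/def2-SVP to B3LYP-D3(BJ)/6-31G(d)//B3LYP-D3(BJ)/def2-SVP, in electronic energy in the gas phase, moves the barrier, counted from the separated molecules, by 0.3 kcal/mol, which counts as about the same.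

One level remains on our list, and again the structures stay as they are. For the saddle point, the calculation now has a barrier in electronic energy above the separated molecules at M06-2X/6-31G(d)//B3LYP-D3(BJ)/def2-SVP in the gas phase that comes to 3.8 kcal/mol. For the whole step, we write down a reaction energy in electronic energy between the separate, relaxed molecules of the two sides at M06-2X/6-31G(d)//B3LYP-D3(BJ)/def2-SVP in the gas phase that comes to -99.5 kcal/mol. Going from B3LYP-D3(BJ)/def2-SVP to M06-2X/6-31G(d)//B3LYP-D3(BJ)/def2-SVP, in electronic energy in the gas phase, raises the barrier, counted from the separated molecules, by 3.4 kcal/mol.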